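The diene `[CH2:9]=[CH:8]/[CH:1]=[CH:3]/OC` carries a methoxy group on C3, one end of its four-carbon chain, while the other end, C9, is an unsubstituted methylene. The alkene `C/[CH:6]=[CH:2]/C#N` bears a cyano group on C2 and a methyl group on C6. In the step `CO/[CH:3]=[CH:1]/[CH:8]=[CH2:9].C/[CH:6]=[CH:2]/C#N>>CO[C@@H:3]1[CH:1]=[CH:8][CH2:9][C@H:6](C)[C@H:2]1C#N` two bonds form, C9-C6 and C3-C2, so a six-membered carbocycle closes with methoxy, cyano and methyl groups on three neighbouring ring carbons. C8-C1 rises to a double bond. C9-C8, C1-C3 and C6-C2 each drop to a single bond. The reacting atoms form a ring of six at the transition state, and its shape is exo.

The forecaster reasoned that the methoxy group acts as a donor on the diene and that the cyano group acts as an acceptor on the alkene. It expected a barrier somewhat under that of an unactivated pair, and it thought that the methyl group on the alkene and the exo shape would push the value up again. The reaction energy was expected to be strongly negative, since two sigma bonds would replace two pi bonds, and the forecaster thought that the three adjacent substituents would take some of this back.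

A convention comes ahead of the energies: unless something else is named, an energy here is an electronic energy at ωB97M-V/def2-TZVP on geometries from B3LYP-D3(BJ)/def2-SVP in the gas phase, and a barrier is counted from the separated molecules. For the saddle point the calculation finds a barrier of 18.7 kcal/mol in electronic energy above the separated molecules at ωB97M-V/def2-TZVP//B3LYP-D3(BJ)/def2-SVP in the gas phase. The blind forecast of 17.0 kcal/mol for the barrier in electronic energy above the separated molecules at ωB97M-V/def2-TZVP//B3LYP-D3(BJ)/def2-SVP in the gas phase was 1.7 kcal/mol too low, which counts as a hit. Across the whole step the computed result is a reaction energy of -40.5 kcal/mol in electronic energy between the separate, relaxed molecules of the two sides at ωB97M-V/def2-TZVP//B3LYP-D3(BJ)/def2-SVP in the gas phase. On the energy of the product side, the blind forecast of -35.0 kcal/mol for the reaction energy in electronic energy between the separate, relaxed molecules of the two sides at ωB97M-V/def2-TZVP//B3LYP-D3(BJ)/def2-SVP in the gas phase was 5.5 kcal/mol too high.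

The same saddle point carries other numbers once the kind of energy changes. With vibrations included, going from electronic energy to electronic energy with zero-point energy at B3LYP-D3(BJ)/def2-SVP in the gas phase raises the barrier, counted from the separated molecules, by 1.6 kcal/mol. For the thermal step, going from electronic energy to enthalpy at B3LYP-D3(BJ)/def2-SVP in the gas phase moves the barrier, counted from the separated molecules, by 0.8 kcal/mol, which counts as about the same. The free energy comes next, with a barrier of 33.1 kcal/mol in free energy (harmonic, 1 atm) above the separated molecules at ωB97M-V/def2-TZVP//B3LYP-D3(BJ)/def2-SVP in the gas phase. Treating the low modes differently yields a barrier of 33.7 kcal/mol in free energy (low modes after Grimme, 1 atm) above the separated molecules at ωB97M-V/def2-TZVP//B3LYP-D3(BJ)/def2-SVP in the gas phase. The standard state of a free energy for dissolved species is a fixed concentration of one mole per litre for every species, in place of a fixed gas pressure. In that standard state the optimised structures lead to a barrier of 31.2 kcal/mol in free energy (harmonic, 1 M) above the separated molecules at ωB97M-V/def2-TZVP//B3LYP-D3(BJ)/def2-SVP in the gas phase, and with the other treatment of low modes to a barrier of 31.8 kcal/mol in free energy (low modes after Grimme, 1 M) above the separated molecules at ωB97M-V/def2-TZVP//B3LYP-D3(BJ)/def2-SVP in the gas phase.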